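For the step `O=C[c:5]1[cH:2][cH:9]o[cH:6]1.FC(F)[CH:7]=[O:3]>>O=C[C:5]1=[CH:2][C@@H:9]2O[C@H:6]1[C@H:7](C(F)F)[O:3]2`, how high is the barrier at each level of theory used, and how far does each level shift it from the level at which the structures were optimised?

In `O=C[c:5]1[cH:2][cH:9]o[cH:6]1` a formyl group sits on C5. C5 is bonded to C6, one of the two ring carbons next to the ring oxygen. The other such carbon, C9, carries a hydrogen and is bonded to C2, which also carries a hydrogen. In `FC(F)[CH:7]=[O:3]` the aldehyde carbon C7 carries the difluoromethyl group and a double bond to O3. The product as drawn is `O=C[C:5]1=[CH:2][C@@H:9]2O[C@H:6]1[C@H:7](C(F)F)[O:3]2`, with the formyl group still on C5 and the difluoromethyl group on C7.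

Two bonds form: C6-C7 joins the ring to the aldehyde carbon, and C9-O3 joins it to the aldehyde oxygen. In the drawn product C7-O3 drops to a single bond, C5-C2 rises to a double bond, and C6-C5 and C2-C9 drop to single bonds. As drawn, from left to right, this step is a hetero-Diels-Alder reaction of a diene with a heterodienophile. At the saddle point the reacting atoms form a ring of six atoms, and the transition state is endo.

The saddle point and the minima on both sides were optimised at B3LYP-D3(BJ)/def2-SVP, and each of the other levels is a single point on those structures. How high is the barrier where the structures were found, and what reaction energy belongs to it? Here the level is B3LYP-D3(BJ)/def2-SVP in the gas phase, energies are told in electronic energy and a barrier is measured from the separated molecules, save where something else is named. The calculation places the step at a barrier that comes to 17.4 kcal/mol above the separated molecules, in electronic energy at B3LYP-D3(BJ)/def2-SVP in the gas phase. Beside it stands a reaction energy that comes to 0.0 kcal/mol between the separate, relaxed molecules of the two sides, in electronic energy at B3LYP-D3(BJ)/def2-SVP in the gas phase.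

What do the other levels give? The first single point keeps the basis set of the optimisation and takes another functional, and it yields a barrier that comes to 13.7 kcal/mol above the separated molecules, in electronic energy at PBE0-D3(BJ)/def2-SVP//B3LYP-D3(BJ)/def2-SVP in the gas phase. Its counterpart for the two sides is a reaction energy that comes to -7.8 kcal/mol between the separate, relaxed molecules of the two sides, in electronic energy at PBE0-D3(BJ)/def2-SVP//B3LYP-D3(BJ)/def2-SVP in the gas phase. Set against B3LYP-D3(BJ)/def2-SVP, PBE0-D3(BJ)/def2-SVP//B3LYP-D3(BJ)/def2-SVP lowers the barrier, counted from the separated molecules, by 3.7 kcal/mol; both barriers are in electronic energy in the gas phase.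

The second single point keeps that functional and takes another basis set. There the step has a barrier that comes to 17.3 kcal/mol above the separated molecules, in electronic energy at PBE0-D3(BJ)/def2-TZVP//B3LYP-D3(BJ)/def2-SVP in the gas phase, and the two sides show a reaction energy that comes to -3.1 kcal/mol between the separate, relaxed molecules of the two sides, in electronic energy at PBE0-D3(BJ)/def2-TZVP//B3LYP-D3(BJ)/def2-SVP in the gas phase. Set against B3LYP-D3(BJ)/def2-SVP, PBE0-D3(BJ)/def2-TZVP//B3LYP-D3(BJ)/def2-SVP moves the barrier, counted from the separated molecules, by 0.1 kcal/mol: the two values count as about the same; both barriers are in electronic energy in the gas phase.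

The third single point stays on that basis set and takes a third functional. It returns a barrier that comes to 20.5 kcal/mol above the separated molecules, in electronic energy at ωB97M-V/def2-TZVP//B3LYP-D3(BJ)/def2-SVP in the gas phase, along with a reaction energy that comes to -2.2 kcal/mol between the separate, relaxed molecules of the two sides, in electronic energy at ωB97M-V/def2-TZVP//B3LYP-D3(BJ)/def2-SVP in the gas phase. Set against B3LYP-D3(BJ)/def2-SVP, ωB97M-V/def2-TZVP//B3LYP-D3(BJ)/def2-SVP raises the barrier, counted from the separated molecules, by 3.1 kcal/mol; both barriers are in electronic energy in the gas phase.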